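The bonds at stake can be read off `COC(=O)OC(C)(C)[C:3]#[CH:1].C1CO[BH:8]O1>>COC(=O)OC(C)(C)/[CH:3]=[CH:1]/[B:8]1OCCO1`: C1-B8 and C3-H8 form, and B8-H8 breaks. As drawn, from left to right, this step is a hydroboration of an alkyne by a free monomeric borane, boron and hydrogen adding to one side over four centres. What has to be known before anyone quotes a height for this step? Which kind of energy is meant, and from which starting point is the climb counted?

A sceptic fixes the terms in advance: energies are given in electronic energy at ωB97M-V/def2-TZVP//B3LYP-D3(BJ)/def2-SVP in the gas phase and a barrier is counted from the separated molecules, unless something else is named. On those terms the calculation gives a barrier of 31.4 kcal/mol at ωB97M-V/def2-TZVP//B3LYP-D3(BJ)/def2-SVP in the gas phase, in electronic energy, above the separated molecules.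

What happens to that figure once vibrations enter? Zero-point energy comes next, and the computed step has a barrier of 31.3 kcal/mol at ωB97M-V/def2-TZVP//B3LYP-D3(BJ)/def2-SVP in the gas phase, in electronic energy with zero-point energy, above the separated molecules. At B3LYP-D3(BJ)/def2-SVP in the gas phase, electronic energy with zero-point energy in place of electronic energy moves the barrier, counted from the separated molecules, by 0.1 kcal/mol: the two values count as about the same. Enthalpy is the next kind to test, and here the saddle point has a barrier of 30.9 kcal/mol at ωB97M-V/def2-TZVP//B3LYP-D3(BJ)/def2-SVP in the gas phase, in enthalpy, above the separated molecules. At B3LYP-D3(BJ)/def2-SVP in the gas phase, enthalpy in place of electronic energy moves the barrier, counted from the separated molecules, by 0.5 kcal/mol: the two values count as about the same.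

And free energy? The optimised saddle point now stands at a barrier of 43.5 kcal/mol at ωB97M-V/def2-TZVP//B3LYP-D3(BJ)/def2-SVP in the gas phase, in free energy (harmonic, 1 atm), above the separated molecules. At B3LYP-D3(BJ)/def2-SVP in the gas phase, free energy (harmonic, 1 atm) in place of electronic energy raises the barrier, counted from the separated molecules, by 12.1 kcal/mol. Does the treatment of the low modes count for anything? With them handled after Grimme, the step has a barrier of 44.4 kcal/mol at ωB97M-V/def2-TZVP//B3LYP-D3(BJ)/def2-SVP in the gas phase, in free energy (low modes after Grimme, 1 atm), above the separated molecules.

The standard state of a free energy is the reference condition, a fixed pressure for a gas or a fixed concentration for a dissolved species, at which every species is counted. Passing to the molar standard state, the harmonic treatment comes out as a barrier of 41.6 kcal/mol at ωB97M-V/def2-TZVP//B3LYP-D3(BJ)/def2-SVP in the gas phase, in free energy (harmonic, 1 M), above the separated molecules. The treatment with low modes after Grimme, in the same standard state, comes out as a barrier of 42.5 kcal/mol at ωB97M-V/def2-TZVP//B3LYP-D3(BJ)/def2-SVP in the gas phase, in free energy (low modes after Grimme, 1 M), above the separated molecules.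

One question remains open: where does the count begin? The two partners can stand apart, or they can sit in a complex. From that complex the calculation has a barrier of 38.2 kcal/mol at ωB97M-V/def2-TZVP//B3LYP-D3(BJ)/def2-SVP in the gas phase, in electronic energy, above the complex of the two partners. The matching free-energy count comes to a barrier of 37.7 kcal/mol at ωB97M-V/def2-TZVP//B3LYP-D3(BJ)/def2-SVP in the gas phase, in free energy (low modes after Grimme, 1 M), above the complex of the two partners.

How far apart do the two zeros lie? Counted from the complex of the two partners the barrier in electronic energy at B3LYP-D3(BJ)/def2-SVP in the gas phase is 10.1 kcal/mol higher than counted from the separated molecules. One caution: in a basis of this size each partner borrows the other's basis functions once the two are close, which lowers the complex and the transition state by a few kcal/mol against the separated molecules (basis-set superposition).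

Where does the step lead? The path has a reaction energy of -45.3 kcal/mol at B3LYP-D3(BJ)/def2-SVP in the gas phase, in electronic energy, between the minima at the two ends of the path. The step shows a reaction energy of -45.1 kcal/mol at ωB97M-V/def2-TZVP//B3LYP-D3(BJ)/def2-SVP in the gas phase, in electronic energy, between the minima at the two ends of the path.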